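A: The forecaster could see the structures, the bonds that change, the level and the medium, and it could see no number of the calculation. The drawing in front of it was `c1cc(-c2ccncc2)cc([C:6]2=[CH:8][C:7](=[O:10])[C:2](=[O:3])[O:9]2)c1>>c1cc(-c2ccncc2)cc([C:6]([CH:8]=[C:7]=[O:10])=[O:9])c1.[C-:2]#[O+:3]`.

B: What class of step is that?

A: As drawn, from left to right, this step is a loss of carbon monoxide from a furan-2,3-dione to an alpha-oxoketene.

B: Walk me through the ring on the left.

A: It has five members: O9, C2, C7, C8 and C6. C2 carries O3 and C7 carries O10, and these two carbonyl carbons are bonded to each other. C6 and C8 share the double bond of the ring, and C6 also bears the aryl ring with its pyridyl group. Two bonds break, O9-C2 and C2-C7, and both of them end at C2. C2 leaves with O3 as carbon monoxide. On the right, C7 is the central carbon of the ketene and O9 is the ketone oxygen on C6.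

B: Which bond did the forecaster think would give way?

A: The forecaster reasoned that C2-C7 was the weaker bond because it joins two carbonyl carbons. It expected that bond to stretch readily and C2 to stay held by O9 for a while.

B: And O9-C2?

A: The forecaster thought this bond had partial double-bond character. It expected O9-C2 to loosen only once C2 had largely detached from C7. At the transition state C2-C7 should be the more stretched bond and O9-C2 should be only moderately elongated.

B: What look did that give the transition state as a whole?

A: The forecaster pictured it past the midpoint of the carbon-carbon stretch, with the carbon-oxygen bond still there. It concluded that the transition state was central. It also guessed a height for the barrier.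

B: Then the calculation. How high is the climb?

A: Unless something else is named, an energy here is an electronic energy at ωB97M-V/def2-TZVP on geometries from B3LYP-D3(BJ)/def2-SVP in the gas phase, and a barrier is counted from the reactant at its lowest located minimum. The calculation arrives at a barrier in electronic energy above the reactant at its lowest located minimum at ωB97M-V/def2-TZVP//B3LYP-D3(BJ)/def2-SVP in the gas phase that comes to 27.9 kcal/mol. The blind forecast of 30.0 kcal/mol for the barrier in electronic energy above the reactant at its lowest located minimum at ωB97M-V/def2-TZVP//B3LYP-D3(BJ)/def2-SVP in the gas phase lies 2.1 kcal/mol over the calculated value.

B: And the far side of the step?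

A: For the whole step the calculation has a reaction energy in electronic energy between the separate, relaxed molecules of the two sides at ωB97M-V/def2-TZVP//B3LYP-D3(BJ)/def2-SVP in the gas phase that comes to 14.0 kcal/mol.

B: Now the saddle point itself.

A: It carries a single imaginary frequency of 262i cm-1, and the path has a single stage. The optimised ring has C2-C7 measuring 1.56 Å at the reactant end of the path, and the saddle point has C2-C7 measuring 2.08 Å at the transition state. The forecast of 2.05 Å for C2-C7 is 0.03 Å shorter than the calculated value and counts as a hit.

B: The carbon-oxygen bond?

A: The same two points give O9-C2 measuring 1.39 Å at the reactant end of the path and O9-C2 measuring 2.07 Å at the transition state. The forecast of 1.60 Å for O9-C2 is 0.47 Å shorter than the calculated value. Of the stretching of the two breaking bonds in the imaginary mode, C2-C7 makes up 65%. One convention before we go on: the charges are IAO charges and the bond orders are of Wiberg's kind, in the IAO basis, at B3LYP-D3(BJ)/def2-SVP.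

B: Then what do the bond orders show?

A: The bond order of O9-C2 at the transition state, 0.25, is smaller than that of C2-C7, 0.36. The chain that stays shows a bond order of 1.55 for O9-C6 at the transition state, a bond order of 1.44 for C7-C8 and a bond order of 1.20 for C8-C6. The two carbonyl bonds show a bond order of 1.95 for O10-C7 and a bond order of 2.39 for C2-O3.

B: And the charges on the atoms involved?

A: The departing carbon has 0.47 e on C2 at the reactant end of the path beside 0.27 e on C2 at the transition state. The ring oxygen has -0.32 e on O9 at the reactant end of the path beside -0.42 e on O9 at the transition state. The ketone carbon has 0.29 e on C7 at the reactant end of the path beside 0.43 e on C7 at the transition state.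

B: Where does that leave the transition state on the path?

A: O9-C2 has made 76% of its change in bond order, and C2-C7 has made 59% of its change in bond order. The forecast that C2-C7 would give way first and be the more stretched bond does not hold: O9-C2 has lengthened more and is further broken. On average the two breaking bonds stand at 67% of their change in bond order. The blind forecast that the transition state would be central does not hold: this is a late transition state.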